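Bonds to make and break, by label, in `CC[N:3]=[N+:7]=[N-:6].COC(=O)[C:9]#[C:4]C(F)(F)F>>CC[n:3]1[n:7][n:6][c:4](C(F)(F)F)[c:9]1C(=O)OC`: N3-C9 and N6-C4 are the two new bonds, and no bond is marked as breaking. As drawn, from left to right, this step is a 1,3-dipolar cycloaddition of an azide to an alkyne.

The left side has two molecules. One is ethyl azide, a chain of three nitrogens, N3, N7 and N6, with the ethyl group on N3. As drawn, N7 is the central atom and carries the formal positive charge, while N6 is the terminal atom, carries the formal negative charge and has no substituent. The other molecule is an alkyne with a different group on each end of its triple bond, C9-C4: C9 bears the methyl ester group and C4 bears the trifluoromethyl group. Neither alkyne carbon has a hydrogen.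

The drawing pairs the two ends of the azide with the two alkyne carbons in one particular way. N3, the nitrogen with the ethyl group, is joined to C9, the carbon with the ester. N6, the bare terminal nitrogen, is joined to C4, the carbon with the trifluoromethyl group. Three further bonds change while their atoms stay joined: N3-N7 and N7-N6 start as double bonds of the azide, C9-C4 as the triple bond, and all end as aromatic bonds of the product ring.

The product is a triazole, a five-membered ring of three adjacent nitrogens and two adjacent carbons. The formal charges of the azide are gone, and the ring carries the ethyl group on N3, the ester on C9 and the trifluoromethyl group on C4.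

Gas phase, electronic energies, barriers from the separated molecules; the geometries come from B3LYP-D3(BJ)/def2-SVP. At B3LYP/def2-SVP this step's barrier is 13.8 kcal/mol, at B3LYP-D3(BJ)/def2-SVP 6.4 kcal/mol: a move by -7.4 kcal/mol. That move has a median of -6.6 kcal/mol in its class (131 steps computed alike) and runs from -8.0 kcal/mol to -5.2 kcal/mol in eight of ten: this step lies inside that span. In eight of ten or more of these steps the class's median, added to the barrier at B3LYP/def2-SVP, gave the barrier at B3LYP-D3(BJ)/def2-SVP to within 1.4 kcal/mol: on a next step of the class computed alike allow for that much. This step's own sum, 7.2 kcal/mol, misses its barrier at B3LYP-D3(BJ)/def2-SVP by 0.8 kcal/mol: within the allowance; taken as it is, the barrier at B3LYP/def2-SVP misses that at B3LYP-D3(BJ)/def2-SVP by 7.4 kcal/mol; this step is one of the 131 steps counted.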